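The bonds to be broken in `COC(=O)C[C:6]1=[C:4](C(=O)OC)[C@H:1]2O[C@@H:8]1[CH:9]=[CH:7]2>>COC(=O)C[C:6]#[C:4]C(=O)OC.o1[cH:1][cH:7][cH:9][cH:8]1` are C1-C4 and C8-C6. The step drawn here, read from left to right, is a retro-Diels-Alder loss of an alkyne from a 7-oxanorbornadiene to a furan. The reactant is bicyclic: a six-membered carbocycle holds two carbon-carbon double bonds, and a single oxygen bridge spans two opposite ring atoms. C1 and C8 are the bridgeheads. Each bears one hydrogen and the bridging oxygen. C1 is bonded to C4 and C7, and C8 is bonded to C6 and C9. C4 and C6 are the carbons of the substituted double bond. C4 carries a methyl ester group directly, while C6 carries a methylene group that bears the second methyl ester group. C7 and C9 are the carbons of the other double bond, and each bears one hydrogen. Two separate molecules stand on the product side. One is the open-chain diester `COC(=O)C[C:6]#[C:4]C(=O)OC`, whose triple bond joins C6 and C4. The other is furan, `o1[cH:1][cH:7][cH:9][cH:8]1`, a five-membered ring of one oxygen and four carbons, in which C1 and C8 are the two carbons bonded to oxygen. C6-C4 rises to a triple bond. C1-C7 rises to a double bond, and C9-C8 rises to a double bond. C7-C9 drops to a single bond. No new bond joins two atoms that are unbonded in the reactant. A reaction energy is the difference between the separate, relaxed molecules of the two sides; all energies are electronic energies in the gas phase; only the level of the energy changes: the geometries are those of B3LYP-D3(BJ)/def2-SVP. This step's reaction energy reads 13.0 kcal/mol at B3LYP/def2-SVP and 22.5 kcal/mol at B3LYP-D3(BJ)/def2-SVP: a shift of +9.5 kcal/mol. Over 242 counted steps of this class, shifts run from +5.5 kcal/mol to +10.2 kcal/mol in eight cases of ten, with a median of +7.0 kcal/mol; this step is among those counted and lies inside that span. For a further step of this class, the class's rule gives its reaction energy at B3LYP-D3(BJ)/def2-SVP as the one at B3LYP/def2-SVP plus 7.0 kcal/mol; the margin is 3.2 kcal/mol, as far as that span reaches from the median; the margin is on the shift between the two levels alone, not on how accurate either level is. Applied to this step, the rule turns 13.0 kcal/mol into 20.0 kcal/mol (plus 7.0 kcal/mol), against 22.5 kcal/mol at B3LYP-D3(BJ)/def2-SVP; 2.5 kcal/mol apart, inside the margin.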